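What does the barrier of this step come to in two kinds of calculation, and what do I allow for on a next step of its kind?

Let us start from what is drawn: `N#Cc1cccc(C[CH:5]=[O+:6][BH3-:8])c1>>N#Cc1cccc(C[CH2:5][O:6][BH2:8])c1`. The step drawn here, read from left to right, is a hydride shift from boron to carbon in the Lewis adduct of a borane and a carbonyl compound.

Now look at what sits around the reacting atoms. C5 is the carbonyl carbon of an aldehyde unit: it bears one hydrogen and a methylene group, and it is joined to O6 by a double bond. O6 carries a formal positive charge and has B8 as its second neighbour. B8 carries a formal negative charge and bears three hydrogens, H8 among them. The methylene group links C5 to a benzene ring, and on that ring a cyano group stands meta to the methylene group. Neither the ring nor the cyano group has a labelled atom, and both are drawn alike on the two sides of the arrow.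

B8 and C5 are not bonded to each other; they are joined through O6. H8 is the hydrogen that changes its partner: the B8-H8 bond breaks and the H8-C5 bond forms. C5-O6 drops to a single bond, while B8-O6 is drawn as a single bond on both sides. In the product, C5 bears two hydrogens beside its methylene group, O6 has lost its formal charge, and B8, also free of formal charge, bears two hydrogens.

Geometries from B3LYP-D3(BJ)/def2-SVP; on them electronic energies in the gas phase, barriers from the reactant at its lowest located minimum. Between B3LYP/def2-SVP and B3LYP-D3(BJ)/def2-SVP this step's barrier moves by -0.9 kcal/mol: from 15.6 kcal/mol to 14.7 kcal/mol. The class's own record, 151 steps computed alike: a median move of -1.0 kcal/mol, eight of ten from -1.8 kcal/mol to -0.5 kcal/mol: this step lies inside that span. The barrier at B3LYP/def2-SVP with the class's median added came within 0.8 kcal/mol of the barrier at B3LYP-D3(BJ)/def2-SVP in eight of ten or more of these steps: allow for as much on a next step of the class. On this step itself 15.6 kcal/mol with the median added gives 14.6 kcal/mol, 0.1 kcal/mol from the 14.7 kcal/mol at B3LYP-D3(BJ)/def2-SVP: within that allowance; with nothing added the two barriers lie 0.9 kcal/mol apart; this step is itself among the 151 steps counted.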